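A: Here is the step as drawn: `Cc1ccc([N+:8]([BH3-:6])=[CH2:1])cc1>>Cc1ccc([N:8]([BH2:6])[CH3:1])cc1`. On the left, N8 carries three groups: the benzene ring with its methyl group para to the nitrogen, the boron B6, and the methylene end C1, joined to N8 by a double bond. N8 bears a formal plus charge and B6 a formal minus charge.

B: And the hydrogen that moves?

A: H6 starts on B6, beside two further hydrogens on that boron. C1 holds two hydrogens of its own. B6 and C1 are both bonded to N8, and H6 passes from one of these neighbours to the other.

B: Which bonds change as drawn?

A: H6-C1 forms, B6-H6 breaks, and C1-N8 drops to a single bond. On the right, both formal charges are gone and C1 is a methyl group on N8. The step drawn here, read from left to right, is a hydride shift from boron to carbon in the Lewis adduct of a borane and an imine. The step starts from the Lewis adduct of the borane and the imine, and the B-N bond stays; the saddle point and the path are computed here for that adduct alone, in the gas phase.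

B: Where do the structures come from?

A: The saddle point and the minima on both sides were optimised at B3LYP-D3(BJ)/def2-SVP. The levels PBE0-D3(BJ)/def2-TZVP and ωB97M-V/def2-TZVP are single points on those structures.

B: Then three questions are open. What does each of those two levels do to the barrier? How high is the barrier at each level? And what becomes of the reaction energy?

A: We need the convention for the energies: what follows is electronic energy at B3LYP-D3(BJ)/def2-SVP in the gas phase, with each barrier counted from the reactant at its lowest located minimum, wherever nothing else is named.

B: Take PBE0-D3(BJ)/def2-TZVP first.

A: Going from B3LYP-D3(BJ)/def2-SVP to PBE0-D3(BJ)/def2-TZVP//B3LYP-D3(BJ)/def2-SVP, in electronic energy in the gas phase, lowers the barrier, counted from the reactant at its lowest located minimum, by 1.9 kcal/mol.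

B: And ωB97M-V/def2-TZVP?

A: Going from B3LYP-D3(BJ)/def2-SVP to ωB97M-V/def2-TZVP//B3LYP-D3(BJ)/def2-SVP, in electronic energy in the gas phase, moves the barrier, counted from the reactant at its lowest located minimum, by 0.1 kcal/mol: the two values count as about the same.

B: Now the barriers themselves, in that order, beginning at the level of the geometry.

A: The saddle point carries a barrier of 27.2 kcal/mol at B3LYP-D3(BJ)/def2-SVP in the gas phase, in electronic energy, above the reactant at its lowest located minimum. Next comes a barrier of 25.3 kcal/mol at PBE0-D3(BJ)/def2-TZVP//B3LYP-D3(BJ)/def2-SVP in the gas phase, in electronic energy, above the reactant at its lowest located minimum. The remaining single point gives a barrier of 27.1 kcal/mol at ωB97M-V/def2-TZVP//B3LYP-D3(BJ)/def2-SVP in the gas phase, in electronic energy, above the reactant at its lowest located minimum.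

B: And the whole way from the reactant to the product, with the former H6 on C1?

A: The step has a reaction energy of -31.3 kcal/mol at B3LYP-D3(BJ)/def2-SVP in the gas phase, in electronic energy, between the reactant and the product, each at its lowest located minimum. Next comes a reaction energy of -31.1 kcal/mol at PBE0-D3(BJ)/def2-TZVP//B3LYP-D3(BJ)/def2-SVP in the gas phase, in electronic energy, between the reactant and the product, each at its lowest located minimum. The remaining single point gives a reaction energy of -31.6 kcal/mol at ωB97M-V/def2-TZVP//B3LYP-D3(BJ)/def2-SVP in the gas phase, in electronic energy, between the reactant and the product, each at its lowest located minimum.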